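`c1coc(S[C:7]([O:1][CH2:2][CH:4]=[CH2:9])=[S:8])c1`

Let me start with what sits on the reacting atoms. C7 is a thiocarbonyl carbon: it carries S8 by a double bond, O1 by a single bond, and a second sulfur that leads out to a furan ring. O1 carries the allyl chain, with C2 as its methylene end, C4 in the middle and C9 as the terminal alkene carbon. The furan ring and its sulfur stay on C7 on both sides of the arrow.

Now the step as drawn: `c1coc(S[C:7]([O:1][CH2:2][CH:4]=[CH2:9])=[S:8])c1>>c1coc(S[C:7](=[O:1])[S:8][CH2:9][CH:4]=[CH2:2])c1`.

I read the changes off the two sides. S8-C9 forms. O1-C2 breaks. C7-O1 rises to a double bond, and S8-C7 drops to a single bond. C2-C4 rises to a double bond, and C4-C9 drops to a single bond. The allyl chain ends up on S8 through C9, and C2 becomes the terminal alkene carbon.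

As drawn, from left to right, this step is a [3,3] rearrangement of an O-allylic thiono compound to the S-allylic thiolo compound, drawn as one step.

I take it as that one step. The saddle point and the minima on both sides were optimised at B3LYP-D3(BJ)/def2-SVP. At the saddle point the calculation finds the reacting atoms in a ring of six atoms, in a boat shape.

Two things stay open. How high is this saddle point above the reactant? And how far does that number differ from level to level, with the structures left as they are?

The setting, unless another is named: electronic energy, B3LYP-D3(BJ)/def2-SVP, the gas phase, with a barrier measured from the reactant at its lowest located minimum.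

The geometry's own level comes first. The step has to pass a barrier of 25.4 kcal/mol at B3LYP-D3(BJ)/def2-SVP in the gas phase, in electronic energy, above the reactant at its lowest located minimum. Between the two ends of the path stands a reaction energy of -12.8 kcal/mol at B3LYP-D3(BJ)/def2-SVP in the gas phase, in electronic energy, between the reactant and the product, each at its lowest located minimum.

Now the other levels, each a single point on those structures. I take them by name, one after another, and I keep the same three questions for each: what barrier, what reaction energy, what shift.

I begin with a barrier of 27.0 kcal/mol at B3LYP/def2-SVP//B3LYP-D3(BJ)/def2-SVP in the gas phase, in electronic energy, above the reactant at its lowest located minimum. Beside it stands a reaction energy of -12.1 kcal/mol at B3LYP/def2-SVP//B3LYP-D3(BJ)/def2-SVP in the gas phase, in electronic energy, between the reactant and the product, each at its lowest located minimum. What shift is that? With B3LYP-D3(BJ)/def2-SVP as the reference, B3LYP/def2-SVP//B3LYP-D3(BJ)/def2-SVP gives a barrier, counted from the reactant at its lowest located minimum, that is 1.6 kcal/mol higher, in electronic energy in the gas phase.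

A second basis set comes next. The calculation arrives at a barrier of 25.3 kcal/mol at B3LYP/6-31G(d)//B3LYP-D3(BJ)/def2-SVP in the gas phase, in electronic energy, above the reactant at its lowest located minimum. For the two ends I get a reaction energy of -12.4 kcal/mol at B3LYP/6-31G(d)//B3LYP-D3(BJ)/def2-SVP in the gas phase, in electronic energy, between the reactant and the product, each at its lowest located minimum. And the shift here? With B3LYP-D3(BJ)/def2-SVP as the reference, B3LYP/6-31G(d)//B3LYP-D3(BJ)/def2-SVP moves the barrier, counted from the reactant at its lowest located minimum, by no more than 0.1 kcal/mol, in electronic energy in the gas phase: the two values count as about the same.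

Now a different name altogether. This single point yields a barrier of 30.8 kcal/mol at M06-2X/6-311+G(d,p)//B3LYP-D3(BJ)/def2-SVP in the gas phase, in electronic energy, above the reactant at its lowest located minimum. The ends of the path are separated by a reaction energy of -13.0 kcal/mol at M06-2X/6-311+G(d,p)//B3LYP-D3(BJ)/def2-SVP in the gas phase, in electronic energy, between the reactant and the product, each at its lowest located minimum. How far is that barrier from the reference? With B3LYP-D3(BJ)/def2-SVP as the reference, M06-2X/6-311+G(d,p)//B3LYP-D3(BJ)/def2-SVP gives a barrier, counted from the reactant at its lowest located minimum, that is 5.4 kcal/mol higher, in electronic energy in the gas phase.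

One name remains. Its single point comes to a barrier of 32.4 kcal/mol at ωB97X-D/def2-SVP//B3LYP-D3(BJ)/def2-SVP in the gas phase, in electronic energy, above the reactant at its lowest located minimum. Beside that I note a reaction energy of -11.6 kcal/mol at ωB97X-D/def2-SVP//B3LYP-D3(BJ)/def2-SVP in the gas phase, in electronic energy, between the reactant and the product, each at its lowest located minimum. What is the last shift? With B3LYP-D3(BJ)/def2-SVP as the reference, ωB97X-D/def2-SVP//B3LYP-D3(BJ)/def2-SVP gives a barrier, counted from the reactant at its lowest located minimum, that is 7.0 kcal/mol higher, in electronic energy in the gas phase.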